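Which bonds change in the step `C[C:7](C)=[O+:4][O-:3].COC(=O)CC[OH:9]>>COC(=O)CC[O:9][C:7](C)(C)[O:4][OH:3]`, and where does that step stand in its class?

The step drawn here, read from left to right, is an addition of the O-H bond of a single water or alcohol molecule across a carbonyl oxide, computed in the gas phase.

C7-O9 and O3-H9 are the two bonds to make, and O9-H9 is the one to break. On the left stand two molecules. The carbonyl oxide is acetone oxide: C7 carries two methyl groups and a double bond to O4, O4 carries the formal positive charge, and the terminal O3 carries the formal negative charge. The alcohol is a methyl ester with a two-carbon chain: O9, with H9 on it, stands on the methylene carbon at one end of the chain, and the ester carbonyl carbon is attached at the other end. On the right stands one molecule, a hydroperoxide. H9 passes from O9 to O3, and O3 is now the neutral end of the chain C7, O4, O3, H9. O9 has lost its hydrogen and links the methylene carbon to C7. C7-O4 drops to a single bond, and both formal charges are gone. C7 carries four single bonds, to the two methyl carbons, to O4 and to O9.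

The geometries come from B3LYP-D3(BJ)/def2-SVP and stay the same at both levels; the energies are electronic, in the gas phase; by reaction energy is meant the difference between the separate, relaxed molecules of the two sides.

The reaction energy of this step is -36.1 kcal/mol at B3LYP/def2-SVP, -43.8 kcal/mol at B3LYP-D3(BJ)/def2-SVP; the shift is -7.7 kcal/mol.

For this class (95 counted steps), the same change of level shifts the reaction energy by -4.5 kcal/mol in the median, by -6.9 kcal/mol to -2.8 kcal/mol in eight of ten; this step, one of those counted, lies under that span.

For a further step in this class, the reaction energy at B3LYP-D3(BJ)/def2-SVP is estimated as the one at B3LYP/def2-SVP less 4.5 kcal/mol, with a margin of 2.4 kcal/mol, as far as that span reaches from the median; the margin is on the shift between the two levels alone, not on how accurate either level is.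

This step by the rule: -36.1 kcal/mol less 4.5 kcal/mol comes to -40.6 kcal/mol, against -43.8 kcal/mol at B3LYP-D3(BJ)/def2-SVP, a gap of 3.2 kcal/mol, outside the margin.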